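On first sight of `[N-:1]=[N+:3]=[O:6].Clc1ccc([C:2]#[CH:5])cc1>>Clc1ccc(-[c:2]2[n:1][n:3][o:6][cH:5]2)cc1`, one would expect a reluctant reaction. The three-atom chain on the left should resist joining the alkyne, the forecaster reasoned.

As drawn, from left to right, this step is a 1,3-dipolar cycloaddition of nitrous oxide to an alkyne. Partner A is `[N-:1]=[N+:3]=[O:6]`, which bears N1, N3 and O6, and partner B is `[CH:5]#[C:2]c1ccc(Cl)cc1`, which bears C2 and C5. In partner A the chain runs from N1 through N3 to O6, with a formal negative charge on N1 and a formal positive charge on N3. In partner B a triple bond joins C2 and C5; C5 carries a hydrogen, and C2 carries the benzene ring, which has a chlorine in the para position. In the product the chain is still whole, and its two ends have closed on the two carbons. Two bonds form, O6-C5 and N1-C2, and the five atoms N1, N3, O6, C5 and C2 make up the new ring, with the chlorinated benzene ring on C2.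

The forecaster reasoned that the frontier orbitals of partner A should lie far from those of an alkyne. It thought that cumulated bonding should strongly stabilise partner A. It also thought that the oxygen end should be a poor nucleophile. The aryl group on C2 was expected to help somewhat, and the para chlorine was expected to be a mild perturbation. The forecaster concluded that these factors should fix the height of the barrier.

The two forming bonds came next. The forecaster reasoned that the nitrogen end should be the more nucleophilic. That end would bond to the substituted carbon C2, and the aryl group there would offset this effect. The two effects should largely cancel. The two forming bonds should therefore be of similar length, with O6-C5 marginally the shorter. The forecaster judged that both bonds should be only partly formed at the transition state and that the reaction should be moderately exothermic. The transition state should therefore lie roughly midway along the path.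

Now the calculation. The path runs in one stage. Unless the sentence names something else, read every energy as electronic energy at ωB97M-V/def2-TZVP on geometries from B3LYP-D3(BJ)/def2-SVP in the gas phase and every barrier as measured from the separated molecules.

Where do the frontier orbitals of the two partners stand? Partner A has the HOMO of partner A at -9.4 eV at B3LYP-D3(BJ)/def2-SVP and the LUMO of partner A at -0.5 eV at B3LYP-D3(BJ)/def2-SVP. Partner B has the HOMO of partner B at -6.5 eV at B3LYP-D3(BJ)/def2-SVP and the LUMO of partner B at -1.3 eV at B3LYP-D3(BJ)/def2-SVP. Between the two partners, the gap from the HOMO of partner B to the LUMO of partner A at B3LYP-D3(BJ)/def2-SVP, 6.0 eV, is smaller than the gap from the HOMO of partner A to the LUMO of partner B at B3LYP-D3(BJ)/def2-SVP, 8.0 eV.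

What does each partner pay on the way to the saddle point? The electronic distortion energy of partner A at B3LYP-D3(BJ)/def2-SVP in the gas phase, 29.0 kcal/mol, is larger than that of partner B, 11.2 kcal/mol. Against this cost stands an electronic interaction energy of -15.7 kcal/mol between the two distorted partners at the transition state at B3LYP-D3(BJ)/def2-SVP in the gas phase. The 29.0 kcal/mol of electronic energy to distort partner A, the 11.2 kcal/mol of electronic energy to distort partner B and the electronic interaction energy of -15.7 kcal/mol between them add up to the barrier of 24.5 kcal/mol in electronic energy above the separated molecules at B3LYP-D3(BJ)/def2-SVP in the gas phase.

How high is the climb? Next comes a barrier of 30.0 kcal/mol in electronic energy above the separated molecules at ωB97M-V/def2-TZVP//B3LYP-D3(BJ)/def2-SVP in the gas phase. The blind forecast of 27.0 kcal/mol for the barrier in electronic energy above the separated molecules at ωB97M-V/def2-TZVP//B3LYP-D3(BJ)/def2-SVP in the gas phase came out 3.0 kcal/mol too low. For the whole step the calculation has a reaction energy that comes to -44.8 kcal/mol in electronic energy between the separate, relaxed molecules of the two sides at ωB97M-V/def2-TZVP//B3LYP-D3(BJ)/def2-SVP in the gas phase.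

How long are the forming bonds at the saddle point? The optimised structure has O6-C5 at 2.10 Å at the transition state. The forecast of 2.14 Å for O6-C5 came out 0.04 Å too long, which counts as a hit. The other new bond stands with N1-C2 at 2.09 Å. The forecast of 2.18 Å for N1-C2 came out 0.09 Å too long, which counts as a hit. In the finished ring the computed values are O6-C5 at 1.33 Å at the product end of the path and N1-C2 at 1.38 Å.

How far have the bonds come? The charges are IAO charges and the bond orders are of Wiberg's kind, in the IAO basis, at B3LYP-D3(BJ)/def2-SVP. The new bonds show an O6-C5 bond order of 0.30 at the transition state and an N1-C2 bond order of 0.35. The bonds of the old skeleton stand at an O6-N3 bond order of 1.43, an N3-N1 bond order of 2.14 and a C5-C2 bond order of 2.42.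

What happens to the charges? The computed structure has -0.29 e on O6 at the reactant end of the path, beside -0.26 e on O6 at the transition state. The alkyne end opposite carries -0.23 e on C5 at the reactant end of the path, beside -0.16 e on C5 at the transition state. Between the partners, partner A has taken up 0.08 e of charge at the transition state, and partner B has given up 0.08 e of charge at the transition state.

The last question is the look of the transition state. O6-C5 stands at 25% of its change in bond order at the transition state, and N1-C2 stands at 29% of its change in bond order. The two forming bonds have made 27% of their change in bond order on average. The calculation assigns a synchronicity of 0.92 at the transition state. N1-C2 and O6-C5 are about equally far along at the transition state. The blind forecast that the transition state would be central does not hold: this is an early transition state.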